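Question: for `C[CH:5]=[CH2:7].C[CH2:3][NH:8]N>>C/[CH:3]=[N:8]\N.C[CH2:5][CH3:7]`, what barrier and what reaction energy does each level of theory give when all of them work from the same optimised structures?

Answer: C3 carries a methyl group and is bonded to N8, which carries an amino group. C5 also carries a methyl group and is double-bonded to C7, a methylene end. Reading the two sides of the reaction, H3 passes from C3 to C5 and H8 passes from N8 to C7. Two bonds form, C5-H3 and C7-H8, and two break, H3-C3 and H8-N8. C3-N8 rises to a double bond, and C5-C7 drops to a single bond. At the saddle point the reacting atoms form a ring of six atoms: C3, H3, C5, C7, H8 and N8.

That saddle point and the minima on both sides were optimised at B3LYP-D3(BJ)/def2-SVP, and every other level here is a single point on those geometries. Two questions are open. How high does the saddle point lie at the level of the geometry, and how far does the number differ at each of the other levels? Barriers are counted from the separated molecules; unless something else is named they are given in electronic energy, in the gas phase, at B3LYP-D3(BJ)/def2-SVP.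

For the saddle point, the calculation gives a barrier of 34.1 kcal/mol in electronic energy above the separated molecules at B3LYP-D3(BJ)/def2-SVP in the gas phase. The step as a whole has a reaction energy in electronic energy between the separate, relaxed molecules of the two sides at B3LYP-D3(BJ)/def2-SVP in the gas phase that comes to -18.0 kcal/mol.

What happens when the dispersion term is taken away and the basis set stays? That leaves B3LYP/def2-SVP. The saddle point now stands at a barrier of 39.6 kcal/mol in electronic energy above the separated molecules at B3LYP/def2-SVP//B3LYP-D3(BJ)/def2-SVP in the gas phase, and the step as a whole has a reaction energy in electronic energy between the separate, relaxed molecules of the two sides at B3LYP/def2-SVP//B3LYP-D3(BJ)/def2-SVP in the gas phase that comes to -17.8 kcal/mol. At B3LYP-D3(BJ)/def2-SVP, in electronic energy, the D3(BJ) dispersion term lowers the barrier, counted from the separated molecules, by 5.5 kcal/mol.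

Two levels remain, and both use another basis set. What do they give on the same geometries? The next one is M06-2X/def2-TZVP. Its single point on the saddle point yields a barrier of 43.8 kcal/mol in electronic energy above the separated molecules at M06-2X/def2-TZVP//B3LYP-D3(BJ)/def2-SVP in the gas phase. For the two sides of the step it yields a reaction energy in electronic energy between the separate, relaxed molecules of the two sides at M06-2X/def2-TZVP//B3LYP-D3(BJ)/def2-SVP in the gas phase that comes to -15.2 kcal/mol. Set against B3LYP-D3(BJ)/def2-SVP, M06-2X/def2-TZVP//B3LYP-D3(BJ)/def2-SVP raises the barrier, counted from the separated molecules, by 9.7 kcal/mol, both in electronic energy in the gas phase.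

The remaining level is ωB97M-V/def2-TZVP. Here the single point on the saddle point comes out as a barrier of 44.5 kcal/mol in electronic energy above the separated molecules at ωB97M-V/def2-TZVP//B3LYP-D3(BJ)/def2-SVP in the gas phase. For the two sides of the step the calculation has a reaction energy in electronic energy between the separate, relaxed molecules of the two sides at ωB97M-V/def2-TZVP//B3LYP-D3(BJ)/def2-SVP in the gas phase that comes to -15.2 kcal/mol. Set against B3LYP-D3(BJ)/def2-SVP, ωB97M-V/def2-TZVP//B3LYP-D3(BJ)/def2-SVP raises the barrier, counted from the separated molecules, by 10.4 kcal/mol, both in electronic energy in the gas phase.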